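The reaction as drawn, `C[C:4](C)=[S+:7][O-:6].C[C:9]#[C:8]c1cccc(C#N)c1>>C[C:4]1(C)[S:7][O:6][C:8](c2cccc(C#N)c2)=[C:9]1C`, places its substituents directly on the reacting atoms: two methyl groups sit on C4, one methyl group sits on C9, and C8 carries a phenyl ring with a cyano group meta to the alkyne. In `C[C:4](C)=[S+:7][O-:6]`, C4 is doubly bonded to S7 and S7 is singly bonded to O6; S7 bears a formal positive charge and O6 a formal negative charge. In `C[C:9]#[C:8]c1cccc(C#N)c1`, C8 and C9 are the two ends of a triple bond, and neither end bears a hydrogen. The two ends differ, one carrying the methyl group and the other the aryl ring, so the drawn product records one of two possible orientations. Two bonds form in it: C4-C9 forms at the methyl-bearing end of the alkyne, and O6-C8 forms at the aryl-bearing end. C4-S7 drops to a single bond, and C9-C8 drops to a double bond. The atoms joined in the starting structures stay joined, and neither S7 nor O6 bears a formal charge in the product. The product `C[C:9]1=[C:8](c2cccc(C#N)c2)[O:6][S:7][C:4]1(C)C` contains a five-membered ring with one sulfur, one oxygen and three carbon atoms. Going round it from C4, the atoms run S7, O6, C8, C9 and back to C4. C4 ends up with four single bonds, to its two methyl groups, S7 and C9. The cyano group takes part in none of these changes. At the saddle point the reacting atoms form a ring of five atoms.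

Energies are electronic, at B3LYP-D3(BJ)/def2-SVP; the barrier is counted from the complex of the two partners; each number in a solvent rests on single points at the gas-phase geometries and is set against the gas phase; 0.5 kcal/mol or less counts as about the same. The calculation gives this step a barrier of 26.0 kcal/mol in the gas phase. In acetonitrile the conductor-like model raises the barrier by 0.5 kcal/mol and SMD raises it by 0.4 kcal/mol: both count as about the same as in the gas phase. In toluene the conductor-like model raises the barrier by 0.3 kcal/mol and SMD raises it by 0.4 kcal/mol: both count as about the same as in the gas phase. Between the two solvents in the conductor-like model the barrier differs by 0.2 kcal/mol, which counts as about the same. By charge is meant the IAO charge. The labelled atoms are C4, S7 and O6 of `C[C:4](C)=[S+:7][O-:6]` and C8 and C9 of `C[C:9]#[C:8]c1cccc(C#N)c1`; at them C4-C9 and O6-C8 form, C4-S7 drops to a single bond and C9-C8 drops to a double bond. The labelled atoms bear 0.37 e less charge, whatever its sign, at the transition state than at the reactant end of the path. In every 100 steps computed alike whose labelled atoms bear over 0.10 e less charge, signs aside, at the transition state, acetonitrile in the conductor-like model lowers the barrier in 30, raises it in 35 and leaves it about the same in 35: this step belongs to the 35 with about the same barrier; in SMD acetonitrile leaves this step's barrier about the same.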